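`CC(=O)/[CH:1]=[N+:2](/C)[O-:4].C[C:8]#[CH:5]>>CC(=O)[C@H:1]1[N:2](C)[O:4][C:8](C)=[CH:5]1`

`C/[N+:2]([O-:4])=[CH:1]/C1CC1.C[C:8]#[CH:5]>>C[N:2]1[O:4][C:8](C)=[CH:5][C@H:1]1C1CC1`

As drawn, from left to right, either reaction is a 1,3-dipolar cycloaddition of a nitrone to an alkyne.

The acetyl member and the cyclopropyl member share the alkyne, propyne, and the core of the nitrone. In both, C1 is double-bonded to N2, N2 carries a methyl group and the formal positive charge, and O4, bonded to N2, carries the formal negative charge. In the alkyne, C5 is the terminal carbon and bears a hydrogen, while C8 is the internal carbon and bears a methyl group. In both reactions two bonds form, C1-C5 and O4-C8, and none is drawn as breaking; C1-N2 drops to a single bond and C5-C8 drops to a double bond. One group is changed, and it stands on C1, an atom that gains a bond. In the acetyl member, C1 is bonded directly to a carbonyl carbon that bears a methyl group; in the cyclopropyl member, C1 is bonded to one carbon of a three-membered carbon ring. Each product is a neutral five-membered ring running C1, N2, O4, C8, C5, with its double bond between C8 and C5. There C1 is a saturated ring carbon bearing a hydrogen and the changed group.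

At 1.0 kcal/mol or less a gap counts as too close to call; the level and the medium stay the same throughout: B3LYP-D3(BJ)/def2-SVP, in the gas phase; one set of geometries, from B3LYP-D3(BJ)/def2-SVP, serves both kinds of energy, and the harmonic frequencies come from there too; the two barriers have one kind of zero: the separated molecules; zero-point-corrected means that the zero-point energy of the harmonic vibrations is added to the electronic energy.

In electronic energy, the acetyl member has a barrier of 8.6 kcal/mol and the cyclopropyl member one of 9.5 kcal/mol: 0.9 kcal/mol apart, and so too close to call.

In the zero-point-corrected energy the barrier is 9.6 kcal/mol for the acetyl member and 10.7 kcal/mol for the cyclopropyl member, a gap of 1.1 kcal/mol with the acetyl member as the lower.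

Going from electronic energy to the zero-point-corrected energy, the barrier of the acetyl member moves by +1.0 kcal/mol, that of the cyclopropyl member by +1.2 kcal/mol; the gap between the two, counted as the cyclopropyl member's barrier less the acetyl member's, changes from +0.9 kcal/mol to +1.1 kcal/mol, by 0.2 kcal/mol.

Over 266 counted pairs, made of 274 reactions of this class, a gap moves by 0.1 kcal/mol in the median where a barrier moves by 1.2 kcal/mol (sizes alone), and by 0.3 kcal/mol or less in eight pairs of ten; the order that is called in electronic energy, in 183 pairs, stands in the zero-point-corrected energy in 178, is turned round in none and is too close to call in 5; this pair is among those counted.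

With a further pair of the class in view, the gap in electronic energy carries over to the zero-point-corrected energy as it is, within 0.3 kcal/mol in eight cases of ten; a barrier by itself moves by 1.2 kcal/mol in the median, at least twice as far as a gap (0.1 kcal/mol); how true the harmonic treatment is lies outside these numbers.

This pair's gap moves by 0.2 kcal/mol, within the 0.3 kcal/mol that eight of ten keep; the order of the two is too close to call in electronic energy and called in the zero-point-corrected energy, with the acetyl member the lower.

How often such an estimate holds was counted on some computed cases of the class; for further cases it may hold less often.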